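`O=[C:2]1[CH:1]=[C:9](c2ccncc2)[C@@H:4]1F>>O=[C:2]=[CH:1]/[C:9](c1ccncc1)=[CH:4]\F`

`O=[C:2]1[CH:1]=[C:9](F)[C@@H:4]1F>>O=[C:2]=[CH:1]/[C:9](F)=[CH:4]\F`

The two reactions shown share their class: either one, taken from left to right as drawn, is an electrocyclic ring opening of a cyclobutenone to a vinylketene.

The 4-pyridyl member and the fluoro member share one skeleton on each side. The left-hand side of either reaction is a cyclobutenone, a four-membered carbon ring with one ketone carbonyl and one ring double bond. In ring order, C2 carries the carbonyl oxygen, C1 carries a hydrogen, C9 carries the group that differs, and C4 carries a hydrogen and a fluorine atom and is bonded back to C2. The right-hand side of either reaction is an open-chain vinylketene, with C2 and its oxygen at one end and C4 and its fluorine at the other. The same bonds change in both members. C2-C4 breaks, and the ring is gone. C2-C1 rises to a double bond, which gives the ketene unit at C2. C9-C4 rises to a double bond, and C1-C9 drops to a single bond. The one group changed is the substituent on C9: a 4-pyridyl ring, attached through the carbon opposite its nitrogen, in the 4-pyridyl member, and a fluorine atom in the fluoro member. On both sides this group sits directly on C9, an atom whose bonds change, and C9 is next to C4, one end of the bond that breaks.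

Lower means more negative or less positive, and a lower member is named only where the two differ by more than 1.0 kcal/mol; the level B3LYP-D3(BJ)/def2-SVP and the gas phase are common to the four reaction energies; right-hand side less left-hand side, taken between the reactant and the product, each at its lowest located minimum: that is either member's reaction energy; reactants and products keep the structures optimised at B3LYP-D3(BJ)/def2-SVP, where their harmonic frequencies are computed as well; free energy is meant at 298.15 K, with each molecule as an ideal gas at 1 atm. The 4-pyridyl member's reaction energy in electronic energy amounts to -3.7 kcal/mol, the fluoro member's to -4.7 kcal/mol; the two differ by 1.0 kcal/mol: too close to call. Taken in free energy, the reaction energy is -5.2 kcal/mol in the 4-pyridyl member's case and -6.7 kcal/mol in the fluoro member's; the two differ by 1.5 kcal/mol, with the fluoro member the lower. Run the fluoro member's reaction forwards and the 4-pyridyl member's backwards, on paper: the energy of that exchange is the fluoro member's reaction energy less the 4-pyridyl member's. The step from electronic energy to free energy changes the reaction energy of the 4-pyridyl member by -1.5 kcal/mol and that of the fluoro member by -2.0 kcal/mol: the difference goes from -1.0 kcal/mol to -1.5 kcal/mol, a change of 0.5 kcal/mol. For 275 counted pairs from 256 reactions of the class, the median sizes are 2.0 kcal/mol for the shift of a reaction energy and 0.5 kcal/mol for the change of a difference; in eight pairs out of ten the change stays at 1.0 kcal/mol or less; ranking is possible in electronic energy for 198 pairs: in free energy the ranking comes out the same in 188, opposite in none, too close to call in 10; this pair is one of the pairs counted for the class. For a pair of the class that was not counted, take the difference in free energy to be its value in electronic energy: within 1.0 kcal/mol of that value eight times out of ten; the lower member stays the lower in 188 of 198 pairs that can be ranked; single reaction energies are shifted at least twice as much, 2.0 kcal/mol against 0.5 kcal/mol in the median; agreement between the two settings is counted; the accuracy of the harmonic treatment is a separate matter. This pair: a change of 0.5 kcal/mol in the difference, within the 1.0 kcal/mol that covers eight pairs in ten; in electronic energy no lower member can be named, while in free energy the fluoro member lies lower.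

How often such an estimate holds was counted on some computed cases of the class; for further cases it may hold less often.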